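Which groups sit at the reacting atoms of this step, and which bonds are new on the product side?

In `C[C:8]#[N+:9][CH2-:5].C[C:1](C=O)=[CH2:7]>>C[C:8]1=[N:9][CH2:5][CH2:7][C@:1]1(C)C=O`, a methyl group sits on C8, and C1 carries a methyl group and a formyl group, while C5 and C7 carry hydrogens alone. The step drawn here, read from left to right, is a 1,3-dipolar cycloaddition of a nitrile ylide to an alkene. On the left, the nitrile ylide `[CH2-:5][N+:9]#[C:8]C` is a chain of carbon, nitrogen and carbon: C8 is triply bonded to N9, which bears the formal positive charge, and N9 is singly bonded to C5, a methylene end with the formal negative charge. Beside it stands `[CH2:7]=[C:1](C)C=O`, an unsaturated aldehyde whose C1 is doubly bonded to C7, a second methylene end. On the right, `C[C:8]1=[N:9][CH2:5][CH2:7][C@:1]1(C)C=O` is one neutral molecule with a five-membered ring of C8, N9, C5, C7 and C1. C8-C1 forms, and C5-C7 forms. C1-C7 drops to a single bond. The triple bond between carbon and nitrogen stands as a double bond in the ring.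

Only the level of the energy changes: the geometries are those of B3LYP-D3(BJ)/def2-SVP; by reaction energy is meant the difference between the separate, relaxed molecules of the two sides; all energies are electronic energies in the gas phase. This step's reaction energy reads -58.7 kcal/mol at B3LYP/def2-SVP and -66.6 kcal/mol at B3LYP-D3(BJ)/def2-SVP: a shift of -7.9 kcal/mol. Over 262 counted steps of this class, the shift has a median of -7.4 kcal/mol, eight of ten from -9.0 kcal/mol to -6.1 kcal/mol; among those counted, this step lies inside that span. On a further step of the class, the class's rule gives its reaction energy at B3LYP-D3(BJ)/def2-SVP as the one at B3LYP/def2-SVP less 7.4 kcal/mol, with a margin of 1.6 kcal/mol, that span's farthest reach from its median; the margin is on the shift between the two levels alone, not on how accurate either level is. For this step the rule yields -58.7 kcal/mol less 7.4 kcal/mol, that is -66.1 kcal/mol, where B3LYP-D3(BJ)/def2-SVP gives -66.6 kcal/mol, a gap of 0.5 kcal/mol, inside the margin. With the geometries unchanged, a better level, ωB97M-V/def2-TZVP, gives this step a reaction energy of -73.8 kcal/mol.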